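A: Look at the drawn structures: `c1c(c2OCCc2cc1C(C)(C)C)/[CH:2]=[CH:6]/C(=O)NCc1ccc(NS(=O)(=O)C)c(c1)F.[CH:7]1=[CH:8]C[CH:1]=[CH:4]1>>C(NC(=O)[C@H:6]1[C@H:8]2C[C@H:1]([CH:4]=[CH:7]2)[C@@H:2]1c1cc(C(C)(C)C)cc2CCOc12)c1ccc(c(c1)F)NS(=O)(=O)C`.

B: What sits on the reacting carbons?

A: C2 carries the aryl ring and C6 carries the amide carbonyl. C1 and C8 are the ends of the diene in the cyclopentadiene.

B: And the bonds that change?

A: C2-C1 and C6-C8 form. C2-C6 drops to a single bond, as do C1-C4 and C7-C8, and C4-C7 becomes a double bond.

B: What kind of step is that?

A: Read left to right, the step is a Diels-Alder reaction.

B: What could be reasoned from the drawing?

A: The forecaster had the drawings, the changing bonds, the method and what was asked, and no number. The forecaster reasoned that the cyclopentadiene would be very reactive because its ends were locked close together. It judged the substrate only moderately activated, since an amide carbonyl should be a weak acceptor. It argued that the aryl ring on C2 would make the alkene less electrophilic, and that conjugation would be partly given up there.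

B: So the barrier should go up?

A: The forecaster expected these effects to raise it. It reasoned that dispersion attraction in the gas phase would work against them, and that electronic energy would carry no entropy penalty. The forecaster concluded with one figure for the barrier.

B: And the two new bonds?

A: The forecaster reasoned that each substituent would hold back bonding at its own carbon. It expected the two effects to largely cancel. Carbonyl polarisation should favour bonding at C2, and the forecaster thought the aryl group would oppose it. It judged that the aryl influence would be slightly stronger, which should leave C6-C8 somewhat shorter than C2-C1.

B: Now the calculation. What stands behind its numbers?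

A: Behind both energies and geometries stands a neural network potential, OrbMol v2. The potential was trained to match ωB97M-V/def2-TZVPD. A small network trained on like steps at the potential's target DFT level corrected both geometries and energies. Barriers count from the separated molecules, in gas-phase electronic energy.

B: How high is the climb?

A: This step has an activation barrier of 13.0 kcal/mol. The blind guess of 15.0 kcal/mol for the barrier turned out 2.0 kcal/mol too high. The path started from one initial conformer.

B: And the two sides of the step?

A: The calculation shows an energy of reaction of -27.5 kcal/mol between the isolated, relaxed molecules of the two sides.

B: What about the bonds at the transition state?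

A: The charges and the Wiberg bond orders were computed with GFN2-xTB. The two new bonds show a bond order of 0.35 for C2-C1 in the transition structure and a bond order of 0.30 for C6-C8. The alkene bond of the substrate has a bond order of 1.41 for C2-C6.

B: And within the cyclopentadiene?

A: The computed structure shows a bond order of 1.42 for C1-C4, a bond order of 1.42 for C4-C7 and a bond order of 1.46 for C7-C8.

B: What are the lengths of the new bonds?

A: For scale, the product has C2-C1 measuring 1.57 Å at the product end and C6-C8 measuring 1.57 Å in the path's last minimum. The saddle point has C2-C1 at 2.13 Å. The guess of 2.26 Å for C2-C1 was 0.13 Å too long.

B: And the bond at C6?

A: C6-C8 in the transition structure, 2.26 Å, is longer than C2-C1, 2.13 Å. The blind guess of 2.16 Å for C6-C8 in the transition structure was 0.10 Å too short. The carbonyl group on the alkene lies away from the diene (exo), and the other approach is not told here.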